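`CC(C)(C)[C:5](=[O:8])[N-:2][N+:3]#[C:9]C(F)F`

I make heterocycles for a living, so I look first at what hangs on the atoms that matter. C5 is a carbonyl carbon carrying a tert-butyl group, and its oxygen is O8. C5 is also bonded to N2, which bears a formal negative charge. N2 is bonded to N3, which bears a formal positive charge, and N3 is triple-bonded to C9, which carries a difluoromethyl group. The chain O8, C5, N2, N3, C9 is open, with O8 at one end and C9 at the other.

Drawn out with its atom labels, the step is `CC(C)(C)[C:5](=[O:8])[N-:2][N+:3]#[C:9]C(F)F>>CC(C)(C)[c:5]1[o:8][c:9](C(F)F)[n:3][n:2]1`. As drawn, from left to right, this step is a ring closure of an N-acyl nitrile imine to a 1,3,4-oxadiazole.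

Reading the two sides, one new bond forms: C9-O8 closes a five-membered ring of C5, O8, C9, N3 and N2, and both formal charges are gone. C5-O8 is drawn as a carbonyl double bond on the left and as a ring bond on the right. C9-N3 is drawn triple on the left and as a ring bond on the right. N2-C5 is drawn single on the left and as a ring bond on the right.

Two things are open. How high is the barrier to this ring closure? And how far does that figure move when the energy comes from a different level of theory?

The saddle point and the minima on both sides were optimised at B3LYP-D3(BJ)/def2-SVP, and the M06-2X/def2-TZVP and PBE0-D3(BJ)/def2-TZVP energies are single points on those structures. Unless the sentence names something else, read every energy as electronic energy at B3LYP-D3(BJ)/def2-SVP in the gas phase and every barrier as measured from the reactant at its lowest located minimum.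

Take the single points in turn. In electronic energy in the gas phase, the change from B3LYP-D3(BJ)/def2-SVP to M06-2X/def2-TZVP//B3LYP-D3(BJ)/def2-SVP moves the barrier, counted from the reactant at its lowest located minimum, by 0.9 kcal/mol: the two values count as about the same. Next, in electronic energy in the gas phase, the change from B3LYP-D3(BJ)/def2-SVP to PBE0-D3(BJ)/def2-TZVP//B3LYP-D3(BJ)/def2-SVP moves the barrier, counted from the reactant at its lowest located minimum, by 0.5 kcal/mol: the two values count as about the same.

Now for the heights themselves. Keeping the structures of the saddle point and of the minima on both sides as B3LYP-D3(BJ)/def2-SVP gave them, the barrier in electronic energy above the reactant at its lowest located minimum in the gas phase is 7.7 kcal/mol at B3LYP-D3(BJ)/def2-SVP, 8.6 kcal/mol at M06-2X/def2-TZVP and 7.2 kcal/mol at PBE0-D3(BJ)/def2-TZVP.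

One more question remains: what does the ring closure release between its two ends? The optimised minima give a reaction energy that comes to -36.2 kcal/mol between the reactant and the product, each at its lowest located minimum, in electronic energy at B3LYP-D3(BJ)/def2-SVP in the gas phase. The first set of single points has a reaction energy that comes to -44.4 kcal/mol between the reactant and the product, each at its lowest located minimum, in electronic energy at M06-2X/def2-TZVP//B3LYP-D3(BJ)/def2-SVP in the gas phase. The second set has a reaction energy that comes to -42.8 kcal/mol between the reactant and the product, each at its lowest located minimum, in electronic energy at PBE0-D3(BJ)/def2-TZVP//B3LYP-D3(BJ)/def2-SVP in the gas phase.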